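Look first at what sits on the reacting atoms in `N#Cc1ccc([N:4]=[N+:5]=[N-:8])cc1.C[C:2](C(=O)C(F)(F)F)=[CH2:9]>>C[C@:2]1(C(=O)C(F)(F)F)[N:8]=[N:5][N:4](c2ccc(C#N)cc2)[CH2:9]1`. C2 carries a methyl group and a trifluoroacetyl group, and C9 is a plain methylene end. N4 carries the aryl ring with its cyano group, and N8 is the free end of the azide chain. What has to change? N4-C9 forms and N8-C2 forms, so a ring of five atoms closes. C9-C2 drops to a single bond, and N4-N5 drops to a single bond.

As drawn, from left to right, this step is a 1,3-dipolar cycloaddition of an azide to an alkene.

How hard should this be? The forecaster reasoned that both partners were electron-poor, so the pairing should be mismatched and the climb should cost energy. The forecaster assumed that the methyl group on C2 and the new quaternary centre would add a further cost. The forecaster reasoned that turning pi bonds into sigma bonds should release energy. It expected the lost conjugation of the ketone with the alkene to moderate that gain.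

Now you need a convention before any number means anything: here the level is ωB97M-V/def2-TZVP//B3LYP-D3(BJ)/def2-SVP in the gas phase, energies are told in electronic energy and a barrier is measured from the separated molecules, save where something else is named. The calculation gives a barrier that comes to 16.5 kcal/mol in electronic energy above the separated molecules at ωB97M-V/def2-TZVP//B3LYP-D3(BJ)/def2-SVP in the gas phase. On the height of the climb, the blind forecast of 22.0 kcal/mol for the barrier in electronic energy above the separated molecules at ωB97M-V/def2-TZVP//B3LYP-D3(BJ)/def2-SVP in the gas phase came out 5.5 kcal/mol too high.

Is that the only way to quote this saddle point? Go through the kinds of energy one at a time. Zero-point energy is the vibrational energy that a molecule keeps even in its lowest state, a term that bare electronic energy leaves out. With that term you reach a barrier that comes to 17.4 kcal/mol in electronic energy with zero-point energy above the separated molecules at ωB97M-V/def2-TZVP//B3LYP-D3(BJ)/def2-SVP in the gas phase. Enthalpy brings a barrier that comes to 17.0 kcal/mol in enthalpy above the separated molecules at ωB97M-V/def2-TZVP//B3LYP-D3(BJ)/def2-SVP in the gas phase. Free energy then brings a barrier that comes to 30.6 kcal/mol in free energy (harmonic, 1 atm) above the separated molecules at ωB97M-V/def2-TZVP//B3LYP-D3(BJ)/def2-SVP in the gas phase. Treat the low modes differently and you have a barrier that comes to 31.8 kcal/mol in free energy (low modes after Grimme, 1 atm) above the separated molecules at ωB97M-V/def2-TZVP//B3LYP-D3(BJ)/def2-SVP in the gas phase. Move the standard state and the harmonic treatment shows a barrier that comes to 28.7 kcal/mol in free energy (harmonic, 1 M) above the separated molecules at ωB97M-V/def2-TZVP//B3LYP-D3(BJ)/def2-SVP in the gas phase. The Grimme treatment in that standard state shows a barrier that comes to 29.9 kcal/mol in free energy (low modes after Grimme, 1 M) above the separated molecules at ωB97M-V/def2-TZVP//B3LYP-D3(BJ)/def2-SVP in the gas phase.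

And from where do you count? So far every value started from the separated molecules. The complex of the two partners is a starting point of its own, and from it you get a barrier that comes to 20.9 kcal/mol in electronic energy above the complex of the two partners at ωB97M-V/def2-TZVP//B3LYP-D3(BJ)/def2-SVP in the gas phase. From that complex, free energy gives a barrier that comes to 24.2 kcal/mol in free energy (harmonic, 1 M) above the complex of the two partners at ωB97M-V/def2-TZVP//B3LYP-D3(BJ)/def2-SVP in the gas phase.

Where does the step lead? The path has a reaction energy that comes to -17.1 kcal/mol in electronic energy between the minima at the two ends of the path at B3LYP-D3(BJ)/def2-SVP in the gas phase. It also has a reaction energy that comes to -22.0 kcal/mol in electronic energy between the minima at the two ends of the path at ωB97M-V/def2-TZVP//B3LYP-D3(BJ)/def2-SVP in the gas phase. The step shows a reaction energy that comes to -26.8 kcal/mol in electronic energy between the separate, relaxed molecules of the two sides at ωB97M-V/def2-TZVP//B3LYP-D3(BJ)/def2-SVP in the gas phase. The blind forecast of -30.0 kcal/mol for the reaction energy in electronic energy between the separate, relaxed molecules of the two sides at ωB97M-V/def2-TZVP//B3LYP-D3(BJ)/def2-SVP in the gas phase came out 3.2 kcal/mol too low.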